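`c1cc(-c2ccoc2)[n:9][c:4]([N:1]=[N+:2]=[N-:3])c1>>c1cc(-c2ccoc2)[n:9]2[n:3][n:2][n:1][c:4]2c1`

`O=C(c1ccc[c:4]([N:1]=[N+:2]=[N-:3])[n:9]1)C(F)(F)F>>O=C(c1ccc[c:4]2[n:1][n:2][n:3][n:9]12)C(F)(F)F`

The pair shown is made of two reactions of a single class: each time, from left to right as drawn, an azide-tetrazole ring closure.

One group is all that separates the two structures: the 3-furyl member carries a furan ring, bonded through a ring carbon that has no bond to the ring oxygen, and the trifluoroacetyl member carries a carbonyl group whose carbon bears a trifluoromethyl group. Left-hand side, both members: a pyridine ring with ring nitrogen N9, and on its neighbour C4 an open azide chain, N1, N2, N3, with N1 bonded to C4, a formal plus charge on N2 and a formal minus charge on N3. Right-hand side, both members: a bicycle with no formal charges. Its new five-membered ring runs N9, N3, N2, N1, C4 and shares atoms C4 and N9 with the six-membered ring. The right-hand side has one bond that the left-hand side lacks, N9-N3, and no bond is gone. The changed group sits on neither N9 nor C4. On the left-hand side it stands on the ring carbon next to N9, on the side of N9 away from C4, and on the right-hand side it stands on that same carbon, next to the N9 that now carries N3.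

At neither level is a structure relaxed again: reactants and products stand as optimised at B3LYP-D3(BJ)/def2-SVP; a reaction energy is, for both members, the difference between the reactant and the product, each at its lowest located minimum, left-hand side subtracted from right-hand side; lower means more negative or less positive, and a lower member is named only where the two differ by more than 1.0 kcal/mol; the four reaction energies are electronic energies, computed for the gas phase.

The 3-furyl member's reaction energy at B3LYP-D3(BJ)/def2-SVP amounts to 0.0 kcal/mol, the trifluoroacetyl member's to 8.5 kcal/mol: the 3-furyl member is lower in reaction energy by 8.5 kcal/mol.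

The reaction energies at B3LYP-D3(BJ)/def2-TZVP are 0.3 kcal/mol (the 3-furyl member) and 9.0 kcal/mol (the trifluoroacetyl member); the 3-furyl member's reaction energy is the lower of the two, by 8.7 kcal/mol.

Run the trifluoroacetyl member's reaction forwards and the 3-furyl member's backwards, on paper: the energy of that exchange is the trifluoroacetyl member's reaction energy less the 3-furyl member's.

The step from B3LYP-D3(BJ)/def2-SVP to B3LYP-D3(BJ)/def2-TZVP changes the reaction energy of the 3-furyl member by +0.3 kcal/mol and that of the trifluoroacetyl member by +0.5 kcal/mol; with its sign, the difference is +8.5 kcal/mol before and +8.7 kcal/mol after the change, 0.2 kcal/mol apart.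

The count for this class covers 447 pairs built from 391 reactions: the median shift of a reaction energy is 0.1 kcal/mol in size, the median change of a difference 0.1 kcal/mol; eight in ten differences change by 0.3 kcal/mol or less; a lower member is named at B3LYP-D3(BJ)/def2-SVP in 162 pairs; at B3LYP-D3(BJ)/def2-TZVP that member stays lower in 153, gives way in none, and the call is too close in 9; this pair was itself counted for the class.

In the case of one more pair from this class, estimate the difference at B3LYP-D3(BJ)/def2-TZVP by the one at B3LYP-D3(BJ)/def2-SVP; eight times out of ten the two lie within 0.3 kcal/mol; the lower member stays the lower in 153 of 162 pairs that can be ranked; in this class one reaction energy alone shifts no more than a difference changes: 0.1 kcal/mol against 0.1 kcal/mol in the median; the 0.3 kcal/mol reflects how the differences scatter, not how accurate either level is.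

This pair: a change of 0.2 kcal/mol in the difference, within the 0.3 kcal/mol that covers eight pairs in ten; and the 3-furyl member keeps the lower reaction energy from B3LYP-D3(BJ)/def2-SVP to B3LYP-D3(BJ)/def2-TZVP.

How often such an estimate holds was counted on some computed cases of the class; for further cases it may hold less often.

The reaction energies are better taken from ωB97M-V/def2-TZVP, which on the same geometries gives -4.7 kcal/mol for the 3-furyl member and +3.7 kcal/mol for the trifluoroacetyl member. In electronic energy the step for the 3-furyl member is therefore downhill, not uphill.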